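`C[N:6]1[C:10](=[O:1])[C:9](=[O:3])[CH:5]=[C:7]1c1ccc(F)cc1`

A methyl group sits on N6 and a fluorophenyl ring sits on C7. C10 carries O1, C9 carries O3, and the two carbonyl carbons are bonded to each other. C10 is also bonded to N6, while C9 is also bonded to C5, which bears a hydrogen and is double-bonded to C7. The reactant holds a five-membered ring.

The step as drawn runs `C[N:6]1[C:10](=[O:1])[C:9](=[O:3])[CH:5]=[C:7]1c1ccc(F)cc1>>C/[N:6]=[C:7](\c1ccc(F)cc1)[CH:5]=[C:9]=[O:3].[C-:10]#[O+:1]`. As drawn, from left to right, this step is a loss of carbon monoxide from a pyrrole-2,3-dione to an imidoylketene.

Two bonds break, N6-C10 and C10-C9, and C10 leaves with O1 as carbon monoxide. In the chain that stays behind, N6-C7 rises to a double bond, C5-C7 drops to a single bond and C9-C5 rises to a double bond, while in the carbon monoxide C10-O1 rises to a triple bond.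

What would one expect of the two breaking bonds? The forecaster reasoned that C10-C9 would be the weak link, since it joins two carbonyl carbons. It thought N6-C10 would resist as an amide bond. The methyl group on N6 should strengthen that bond. The forecaster concluded that C10-C9 should stretch first and that N6 should hold C10 until late. Two stages should then appear along a path with a single transition state. The forecaster expected ketene formation at C9 in the first stage and loss of the amide bond in the second. It pictured the transition state as central. It argued that the resistance of the amide bond should decide the height of the barrier.

Energies are given in electronic energy at B3LYP-D3(BJ)/def2-SVP in the gas phase, unless something else is named, and a barrier is counted from the minimum at the reactant end of the path. Likewise, the bond orders are of Wiberg's kind, in the IAO basis and the charges are IAO charges. How do N6-C10 and C10-C9 stand near the start of the stretch? At 2% of the stretch of the path in which the bonds change the electronic energy at B3LYP-D3(BJ)/def2-SVP in the gas phase is 9.0 kcal/mol above the minimum at the reactant end of the path, with N6-C10 at 1.42 Å (bond order 1.07), C10-C9 at 1.72 Å (0.78).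

Where on the way does the saddle point come? The transition state lies at 57% of the stretch of the path in which the bonds change. The blind forecast that the transition state would be central does not hold: judged by how far the bond changes have come at the transition state, 73% on average (under 40% early, over 60% late), the transition state is late; the per cent of the stretch says where it lies on the way, which is another measure.

Do N6-C10 and C10-C9 change together or one after the other? N6-C10 is half changed at 38% of the stretch of the path in which the bonds change, and C10-C9 is half changed at 40% of that stretch. The blind forecast that C10-C9 would change before N6-C10 along the path stays open: the calculation does not settle it. As for the shape of the path, the forecast that the path would run in two stages does not hold: along the path the bonds change in one stage.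

How high is the climb to the saddle point? The calculation gives a barrier in electronic energy above the minimum at the reactant end of the path at ωB97M-V/def2-TZVP//B3LYP-D3(BJ)/def2-SVP in the gas phase that comes to 43.3 kcal/mol. The path's own profile has a barrier in electronic energy above the minimum at the reactant end of the path at B3LYP-D3(BJ)/def2-SVP in the gas phase that comes to 45.3 kcal/mol. The blind forecast of 33.0 kcal/mol for the barrier in electronic energy above the minimum at the reactant end of the path at B3LYP-D3(BJ)/def2-SVP in the gas phase was 12.3 kcal/mol too low.

How do N6-C10 and C10-C9 stand toward the close of the stretch? At 98% of the stretch of the path in which the bonds change the electronic energy at B3LYP-D3(BJ)/def2-SVP in the gas phase is 41.4 kcal/mol above the minimum at the reactant end of the path, with N6-C10 at 2.49 Å (bond order 0.12), C10-C9 at 2.84 Å (0.03). At 98% of that stretch the path is not yet at its end: the energy there lies 3.3 kcal/mol above the minimum at the product end of the path. The step has a reaction energy in electronic energy between the minima at the two ends of the path at B3LYP-D3(BJ)/def2-SVP in the gas phase that comes to 38.1 kcal/mol. This step's reaction energy is better taken from ωB97M-V/def2-TZVP, which on the same geometries gives +29.0 kcal/mol.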